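A: Which bonds form and which break in this step? `[Pd:2](<-[P:5](C(C)(C)C)(c1c(-c2ccccc2)cccc1)C(C)(C)C)([Br:3])[CH2:4][CH2:6]c1ccc2c(n(c(C(O)=O)c2)Cc2ccc(C(C)(C)C)cc2)n1>>[PdH:2]<-1(<-[P:5](C(C)(C)C)(c2ccccc2-c2ccccc2)C(C)(C)C)(<-[CH:6](=[CH2:4]1)c1ccc2cc(n(c2n1)Cc1ccc(cc1)C(C)(C)C)C(O)=O)[Br:3]`

B: In the drawing Pd2-H6 forms while C6-H6 breaks; C6 joins Pd2 as part of the bound alkene. The carbon skeleton stays whole, and the fused rings take no part in the bond changes.

A: As drawn, the step is a beta-hydride elimination at palladium.

B: And what sits on the metal?

A: At the start Pd2 carries a biphenylyl di-tert-butylphosphine and bromide. Pd2 also holds C4, a methylene carbon, and C4 is bonded to C6, which carries H6 and a pair of fused aromatic rings. One is a six-membered ring with one nitrogen, the other a five-membered ring with one nitrogen. That second nitrogen holds a benzyl group with a tert-butyl group at its para position, and the carbon beside it holds a carboxylic acid.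

B: Where do the figures come from?

A: OrbMol v2 (a neural network potential) provided both energies and geometries.

B: Where does H6 sit at the start?

A: It is not drawn, but at the start H6 and C6 are already held by Pd2, an agostic contact.

B: How do the groups stand around Pd2?

A: At the start C4 stands across Pd2 from P5, at the end the former H6 from Br3; rearranged forms were not computed.

B: How far has the hydrogen moved at the saddle point?

A: C6-H6 goes from 1.22 Å at the start to 1.60 Å at the saddle. Pd2-H6 is 1.54 Å in the transition structure and 1.50 Å at the end.

B: What about the two carbons on the metal?

A: At the start Pd2-C6 is 2.28 Å, at the transition state 2.26 Å. At the transition state Pd2-C4 reads 2.14 Å; it is 2.02 Å at the start and 2.33 Å at the end.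

B: And the bond joining them?

A: C4-C6 moves from 1.47 Å at the start to 1.40 Å at the saddle point and to 1.36 Å at the end.

B: What do the phosphorus and the bromide do along the way?

A: At the transition state Pd2-P5 stands at 2.36 Å; it is 2.43 Å at the start and 2.29 Å at the end, and Pd2-Br3 moves from 2.48 Å through 2.54 Å at the saddle point to 2.59 Å.

B: Which level stands behind the energies?

A: OrbMol v2 imitates ωB97M-V/def2-TZVPD; a small network taught at this level on similar steps corrected the electronic energies.

B: What does the path look like in energy?

A: The measure is gas-phase electronic energy, from the starting form. The step takes a climb of 1.4 kcal/mol to the saddle point.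

B: The path started from a single starting conformer.

A: The step ends 2.1 kcal/mol below its start.

B: How much weight can these figures carry?

A: In one direction, forward or back, the barrier is near the error of the method. The electronic energies include no zero-point energy, and a hydrogen moves in this step.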